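`FC(F)(F)c1ccc([N:7]=[N+:6]=[N-:3])cc1.C[CH:1]=[CH2:5]>>C[C@@H:1]1[N:7](c2ccc(C(F)(F)F)cc2)[N:6]=[N:3][CH2:5]1`

`FC(F)(F)c1ccc([N:7]=[N+:6]=[N-:3])cc1.N#C[CH:1]=[CH2:5]>>N#C[C@@H:1]1[N:7](c2ccc(C(F)(F)F)cc2)[N:6]=[N:3][CH2:5]1`

Taken from left to right as drawn, each of the two reactions is a 1,3-dipolar cycloaddition of an azide to an alkene.

In the methyl member and the cyano member alike, the left-hand side holds one and the same azide: a chain of three nitrogens, N7, N6 and N3, bound through N7 to a benzene ring with a trifluoromethyl group para to that nitrogen. Beside it stands an alkene, whose double bond joins C1 to the methylene end C5. The right-hand side of each reaction is a single molecule with a ring of five atoms, running C1, N7, N6, N3, C5 and back to C1. Two bonds form, N7-C1 and N3-C5, and these close the ring. No link between two atoms is gone from the left-hand side. N7-N6 drops to a single bond, C1-C5 drops to a single bond, and the formal charges drawn on N6 and N3 are absent on the right-hand side. The two members differ in one group, the group on C1: a methyl group in the methyl member, a cyano group in the cyano member. Each is attached through its carbon directly to C1, an atom whose bonds change. On the left-hand side the group sits on an alkene carbon. On the right-hand side it sits on the ring carbon C1, next to N7 and next to C5.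

Right-hand side less left-hand side, taken between the separate, relaxed molecules of the two sides: that is either member's reaction energy; neither the kind of energy nor the level changes: each number is an electronic reaction energy at B3LYP-D3(BJ)/def2-SVP; a difference of 1.0 kcal/mol or less is too close to call; above that, the lower reaction energy is the more negative or less positive one; the four numbers rest on the structures optimised in the gas phase.

Taken in the gas phase, the reaction energy is -29.3 kcal/mol in the methyl member's case and -22.3 kcal/mol in the cyano member's; the two differ by 7.0 kcal/mol, with the methyl member the lower.

The methyl member has a reaction energy of -31.7 kcal/mol in a conductor-like polarizable continuum model of acetonitrile, the cyano member one of -23.7 kcal/mol, so that the methyl member lies 8.0 kcal/mol lower.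

The difference, the cyano member's reaction energy less the methyl member's, is itself a reaction energy: that of a formal exchange, the cyano member's reaction run forwards and the methyl member's run backwards.

The shifts from the gas phase to the conductor-like model of acetonitrile are -2.4 kcal/mol (the methyl member) and -1.4 kcal/mol (the cyano member): the difference goes from +7.0 kcal/mol to +8.0 kcal/mol, a change of 1.0 kcal/mol.

Within the class (837 counted pairs from 758 reactions), the median shift of a reaction energy is 1.0 kcal/mol in size, the median change of a difference 0.5 kcal/mol; eight in ten differences change by 1.3 kcal/mol or less; a lower member can be named in the gas phase in 574 pairs: in the conductor-like model of acetonitrile the same member is lower in 505, the other in 8, and the call is too close in 61; this pair was itself counted for the class.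

For a pair of the class that was not counted, no correction is applied: the difference in the gas phase is taken over in the conductor-like model of acetonitrile, and eight times out of ten that misses by 1.3 kcal/mol or less; the lower member stays the lower in 505 of 574 pairs that can be ranked; one reaction energy alone shifts by 1.0 kcal/mol in the median, at least double the 0.5 kcal/mol of a difference; what is measured is the change of medium, not the error of the continuum model.

In this pair the difference changes by 1.0 kcal/mol, within the rule's 1.3 kcal/mol; the methyl member stays the lower member, in the gas phase and in the conductor-like model of acetonitrile.

How often such an estimate holds was counted on some computed cases of the class; for further cases it may hold less often.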